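As drawn, the acceptor `[H]/[N:9]=[CH:6]/[C:7]#[C:5]O` is a chain of four reacting atoms. C5, one end of the triple bond, bears a hydroxy group. C7 is the other alkyne carbon and is joined to C6, a carbon with one hydrogen. C6 is doubly bonded to N9, which carries a hydrogen of its own. The second partner is dihydrogen, `[H][H]`. In the product `O[CH:5]=[C:7]=[CH:6][NH2:9]` each end of the chain has taken up one hydrogen atom: C5-Ha forms, N9-Hb forms, and Hb-Ha breaks. Within the chain, N9-C6 drops to a single bond, C6-C7 rises to a double bond, and the triple bond C5-C7 is drawn as a double bond in the product, so C7 becomes the middle carbon of two cumulated double bonds. The reacting atoms form a ring of six atoms at the transition state.

From the structures alone, the forecaster reasoned that the lone pair on nitrogen could engage the hydrogen molecule directly. It therefore expected the bond to nitrogen to tighten ahead of the bond to carbon. The forecaster thought that this offset would not be enough to create an intermediate or a second phase, so the path should run in one continuous stage. The forecaster assumed that the bond between the two hydrogens would have to be largely broken at the top, and it expected the transition state to lie midway for that reason. The same argument led it to expect a costly climb.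

Two conventions are needed to follow the computed path. For the energies, unless something else is named, an energy here is an electronic energy at B3LYP-D3(BJ)/def2-SVP in the gas phase, and a barrier is counted from the complex of the two partners. For the bonds, the bond orders are of Wiberg's kind, in the IAO basis and the charges are IAO charges.

The place to look on the reactant side of the summit is the six-membered array itself, with both hydrogens between their old partner and their new ones: 52% into the stretch of the path in which the bonds change, the electronic energy at B3LYP-D3(BJ)/def2-SVP in the gas phase stands at 33.4 kcal/mol above the complex of the two partners; C5-Ha is 1.67 Å long (bond order 0.24), N9-Hb is 1.54 Å long (0.28), Hb-Ha is 0.90 Å long (0.61). The summit is close by, and the calculation finds a 33.5 kcal/mol barrier in electronic energy above the complex of the two partners at B3LYP-D3(BJ)/def2-SVP in the gas phase. A single-point energy on the same geometry gives a 37.9 kcal/mol barrier in electronic energy above the complex of the two partners at ωB97M-V/def2-TZVP//B3LYP-D3(BJ)/def2-SVP in the gas phase. With regard to the height of the climb, the blind forecast of 48.0 kcal/mol for the barrier in electronic energy above the complex of the two partners at B3LYP-D3(BJ)/def2-SVP in the gas phase was 14.5 kcal/mol too high.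

Where along the path does the summit stand? The transition state comes at 56% of the stretch of the path in which the bonds change. Regarding its character, the blind forecast that the transition state would be central does not hold: judged by how far the bond changes have come, the transition state is early.

Beyond the summit the same three distances are worth reading again, now on the product side: 77% into the stretch of the path in which the bonds change, the electronic energy at B3LYP-D3(BJ)/def2-SVP in the gas phase stands at 22.2 kcal/mol above the complex of the two partners; C5-Ha is 1.41 Å long (bond order 0.62), N9-Hb is 1.25 Å long (0.66), Hb-Ha is 1.19 Å long (0.21).

What remains is how the two new bonds stand relative to each other. N9-Hb is half changed at 66% of the stretch of the path in which the bonds change, and C5-Ha is half changed at 67% of that stretch. At the summit itself, N9-Hb and C5-Ha are about equally far along at the transition state. On the sequence: the blind forecast that N9-Hb would change before C5-Ha along the path does not hold: along the path N9-Hb and C5-Ha change together. The forecast that the path would run in one stage holds: the path runs in one stage.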